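A methyl ester group on the diazo carbon, and a methyl group and an ethyl group on the thiocarbonyl carbon, are what the drawing places at the reacting atoms: `COC(=O)[CH:1]=[N+:5]=[N-:9].CC[C:2](C)=[S:3]>>CC[C@:2]1(C)[N:9]=[N:5][C@@H:1](C(=O)OC)[S:3]1`. As drawn, from left to right, this step is a 1,3-dipolar cycloaddition of a diazo compound to a thiocarbonyl group. On the left, C1 of the diazo compound also holds one hydrogen and is double-bonded to N5; N5 carries the formal positive charge and the terminal N9 the formal negative charge. In the thiocarbonyl partner, C2 is double-bonded to S3. On the right stands one neutral molecule, a ring of five atoms made up of C1, S3, C2, N9 and N5, with a double bond between the two nitrogens. Two bonds are new on this side. C1-S3 forms, joining the diazo carbon to the sulfur, and N9-C2 forms, joining the terminal nitrogen to the thiocarbonyl carbon. C1-N5 drops to a single bond. S3-C2 drops to a single bond as well. Both carbons of the ring are stereocentres as drawn: C1 has the ester group, hydrogen, sulfur and nitrogen as its four partners, and C2 has methyl, ethyl, sulfur and nitrogen. Each reaction energy is taken between the separate, relaxed molecules of the two sides; both levels are run on one set of geometries, from B3LYP-D3(BJ)/def2-SVP; the comparison is of electronic energies in the gas phase. At B3LYP-D3(BJ)/def2-SVP this step's reaction energy is -24.8 kcal/mol; at ωB97M-V/def2-TZVP it is -29.0 kcal/mol: a shift of -4.2 kcal/mol. Over 71 counted steps of this class, shifts run from -6.2 kcal/mol to -4.2 kcal/mol in eight cases of ten, with a median of -5.2 kcal/mol; among those counted, this step lies at the upper end of that span. For a further step in this class, the estimate of the reaction energy at ωB97M-V/def2-TZVP is the value at B3LYP-D3(BJ)/def2-SVP less 5.2 kcal/mol, usually to within 1.0 kcal/mol, as far as that span reaches from the median; it is the shift's spread that the margin measures: how near either level comes to the true value is another matter. This step by the rule: -24.8 kcal/mol less 5.2 kcal/mol comes to -30.0 kcal/mol; the calculation at ωB97M-V/def2-TZVP has -29.0 kcal/mol, 1.0 kcal/mol away, inside the margin.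

How often such an estimate holds was counted on some computed cases of the class; for further cases it may hold less often.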